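Question for later me: how much does this step cost with one water molecule as the only helper?

`Oc1[nH:3][c:8](=[O:2])cc(n1)/C=N/NC(c1ccncc1)=O.[OH2:4]>>c1nccc(c1)C(=O)N/N=C/c1c[c:8]([OH:2])[n:3]c(n1)O.[OH2:4]`

What happens here is a proton shift from a nitrogen to the oxygen of the carbonyl group beside it, with water carrying the proton.

Reading the drawing. The substrate has a six-membered ring, and N3 in that ring carries H3. C8 sits next to N3 and bears O2 as a carbonyl oxygen. In the product N3 has lost H3 and O2 carries the former H4. The water gives up H4 and takes H3, so O4 has two hydrogens on both sides of the arrow, just not the same pair. Bonds to track: O2-H4 and H3-O4 form, N3-H3 and H4-O4 break, and C8-O2 turns into a single bond.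

Neighbours next. The ring carbon on the other side of N3 carries a hydroxyl group, and the other ring neighbour of C8 carries only a hydrogen. The side chain stands on a ring carbon bonded to neither N3 nor C8.

Open questions for the saddle point: is H3 closer to N3 or to O4? Is H4 closer to O2 or to O4? What has become of the carbonyl bond?

Take the new bonds. O2-H4 at the transition state, 1.24 Å, and H3-O4, 1.23 Å, are about the same. The optimised structure shows the bonds that break with N3-H3 of length 1.27 Å in the transition structure and H4-O4 at 1.19 Å at the saddle. For scale, the same pair comes with N3-H3 at 1.02 Å at the path's start and H4-O4 at 0.98 Å in the path's first minimum. The new pair, for its part, comes with O2-H4 at 0.99 Å at the path's product end and H3-O4 at 0.98 Å at the product end of the path.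

Now the electronic side of those bonds. The Wiberg bond orders stem from GFN2-xTB. The new pair shows O2-H4 with a bond order of 0.37 in the transition structure and H3-O4 with a bond order of 0.45. The pair that breaks shows N3-H3 with a bond order of 0.42 and H4-O4 with a bond order of 0.47. The carbonyl bond, drawn double in the substrate, shows C8-O2 with a bond order of 1.38.

Back to the cost.

Both energies and geometries were computed with a neural network potential named OrbMol v2. The potential stands in for ωB97M-V with def2-TZVPD. Every electronic energy carries a correction from a small network taught on like steps at the potential's target DFT level.

Barriers count from the partners' complex, as gas-phase electronic energy.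

For this step the computation returns a 14.9 kcal/mol barrier. The start is one located arrangement of the partners, in one conformer, which need not be the lowest.

And how do the two sides compare? Here there is a -0.2 kcal/mol reaction energy between the minima at either end, the products lying together as one complex. Zero-point energy is missing from the electronic energies, while a hydrogen moves in this step.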